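`[H]/N=[CH:3]/[O:4][CH:8]=[C:7](C)C`

Look at the drawing and read off what sits at the reacting atoms: two methyl groups on C7, one hydrogen on C8, and on C3 one hydrogen beside a double bond to a nitrogen that bears its own hydrogen: `[H]/N=[CH:3]/[O:4][CH:8]=[C:7](C)C>>[H]/N=[CH:3]/[C:7](C)(C)[CH:8]=[O:4]`. The steps of one class all share one pattern of changing bonds between the same elements; in this step a carbon-carbon bond forms, a carbon-oxygen bond breaks, a carbon-oxygen single bond becomes a double bond and a carbon-carbon double bond becomes a single bond; the members are steps that start from one molecule, taken from a public data set and computed anew. The sorting looks at the changing bonds and at which of them share an atom, at nothing beyond in the molecule; the members hold up to 10 non-hydrogen atoms. What is the reactant, then? It is an open-chain enol ether: O4 bridges C3 and C8, and C8 is double-bonded to C7. Which bonds change? C7-C3 forms and C3-O4 breaks. C8-O4 rises to a double bond, and C7-C8 drops to a single bond. And what do the reacting atoms do at the saddle point? There, C3, O4, C8 and C7 form a ring of four atoms. What is new in the product? It is an aldehyde, with O4 now bound to C8 alone. C7 now bears four carbon neighbours: its two methyl groups, C3 and C8. C3, still double-bonded to nitrogen, now bears C7 in place of O4. In this class one molecule passes through the saddle point; its barriers here are measured from the minimum at the reactant end of the path, at B3LYP-D3(BJ)/def2-SVP, gas phase, on that level's own geometries and harmonic frequencies. At absolute zero the vibrations still hold energy, the zero-point energy; its change up to the saddle point corrects the electronic barrier. This step's barrier is 68.6 kcal/mol in electronic energy and 65.8 kcal/mol with zero-point energy: a correction of -2.8 kcal/mol. Four in five of 79 counted steps of the class show a correction from -3.1 kcal/mol to -1.4 kcal/mol, median -2.3 kcal/mol; this step's correction lies inside that range. On a further step of the class take 2.3 kcal/mol off the electronic barrier and keep a margin of 0.9 kcal/mol: that held in at least four of five counted steps. Here: 66.3 kcal/mol with the median correction, 65.8 kcal/mol by the calculation: 0.5 kcal/mol apart, inside the margin.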